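The drawing to begin from is `C[N+:3](C)([O-:6])[CH2:9]/[CH:5]=[CH:8]/C(F)F>>C[N:3](C)[O:6][C@H:8](C(F)F)[CH:5]=[CH2:9]`. N3 carries a formal positive charge, two methyl groups, the oxygen O6 with its formal negative charge, and the methylene carbon C9. C9 is joined to C5, C5 is double-bonded to C8, and C8 bears the difluoromethyl group. On the right, O6 sits on C8, which still bears that group, while N3 keeps its methyl groups and stays bonded to O6. C8-O6 forms and C9-N3 breaks. C5-C9 rises to a double bond, and C8-C5 drops to a single bond. The step drawn here, read from left to right, is a [2,3]-Meisenheimer rearrangement of an allylic amine oxide.

How high is the saddle point between these two ends? And what has to be fixed before that question has one answer? The level is ωB97M-V/def2-TZVP//B3LYP-D3(BJ)/def2-SVP in the gas phase, the energies are given in electronic energy and a barrier is counted from the reactant at its lowest located minimum, unless something else is named. On that footing the step has a barrier that comes to 19.4 kcal/mol in electronic energy above the reactant at its lowest located minimum at ωB97M-V/def2-TZVP//B3LYP-D3(BJ)/def2-SVP in the gas phase.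

Does that figure stay put once zero-point energy enters? The step has a barrier that comes to 17.9 kcal/mol in electronic energy with zero-point energy above the reactant at its lowest located minimum at ωB97M-V/def2-TZVP//B3LYP-D3(BJ)/def2-SVP in the gas phase. The enthalpy of activation is the difference in heat content between the saddle point and the reactant at constant pressure. Here the step has a barrier that comes to 17.8 kcal/mol in enthalpy above the reactant at its lowest located minimum at ωB97M-V/def2-TZVP//B3LYP-D3(BJ)/def2-SVP in the gas phase. What of free energy, with its treatments of low modes and its standard states? The harmonic treatment brings a barrier that comes to 18.4 kcal/mol in free energy (harmonic, 1 atm) above the reactant at its lowest located minimum at ωB97M-V/def2-TZVP//B3LYP-D3(BJ)/def2-SVP in the gas phase, and the other standard state brings a barrier that comes to 18.4 kcal/mol in free energy (harmonic, 1 M) above the reactant at its lowest located minimum at ωB97M-V/def2-TZVP//B3LYP-D3(BJ)/def2-SVP in the gas phase. The treatment of low modes brings a barrier that comes to 18.2 kcal/mol in free energy (low modes after Grimme, 1 atm) above the reactant at its lowest located minimum at ωB97M-V/def2-TZVP//B3LYP-D3(BJ)/def2-SVP in the gas phase, and the other standard state brings a barrier that comes to 18.2 kcal/mol in free energy (low modes after Grimme, 1 M) above the reactant at its lowest located minimum at ωB97M-V/def2-TZVP//B3LYP-D3(BJ)/def2-SVP in the gas phase.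

The level that made the geometries has to answer the same question. At B3LYP-D3(BJ)/def2-SVP in the gas phase, electronic energy with zero-point energy in place of electronic energy lowers the barrier, counted from the reactant at its lowest located minimum, by 1.5 kcal/mol, and at B3LYP-D3(BJ)/def2-SVP in the gas phase, enthalpy in place of electronic energy lowers the barrier, counted from the reactant at its lowest located minimum, by 1.6 kcal/mol. At B3LYP-D3(BJ)/def2-SVP in the gas phase, free energy (low modes after Grimme, 1 atm) in place of electronic energy lowers the barrier, counted from the reactant at its lowest located minimum, by 1.2 kcal/mol, and at B3LYP-D3(BJ)/def2-SVP in the gas phase, free energy (low modes after Grimme, 1 M) in place of electronic energy lowers the barrier, counted from the reactant at its lowest located minimum, by 1.2 kcal/mol.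

What happens when the structures stay and the method changes? Keeping the structures of the saddle point and of the minima on both sides as B3LYP-D3(BJ)/def2-SVP gave them, the barrier in electronic energy above the reactant at its lowest located minimum in the gas phase is 8.6 kcal/mol at B3LYP-D3(BJ)/def2-SVP, 20.3 kcal/mol at M06-2X/6-311+G(d,p), 21.0 kcal/mol at M06-2X/def2-TZVP, 14.9 kcal/mol at PBE0-D3(BJ)/def2-TZVP and 19.4 kcal/mol at ωB97M-V/def2-TZVP. Each of the other levels has its own distance from the geometry's level. Going from B3LYP-D3(BJ)/def2-SVP to M06-2X/6-311+G(d,p)//B3LYP-D3(BJ)/def2-SVP, in electronic energy in the gas phase, raises the barrier, counted from the reactant at its lowest located minimum, by 11.7 kcal/mol, and going from B3LYP-D3(BJ)/def2-SVP to M06-2X/def2-TZVP//B3LYP-D3(BJ)/def2-SVP, in electronic energy in the gas phase, raises the barrier, counted from the reactant at its lowest located minimum, by 12.4 kcal/mol. Going from B3LYP-D3(BJ)/def2-SVP to PBE0-D3(BJ)/def2-TZVP//B3LYP-D3(BJ)/def2-SVP, in electronic energy in the gas phase, raises the barrier, counted from the reactant at its lowest located minimum, by 6.3 kcal/mol.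

What of a continuum around the molecule? Going from the gas phase to a conductor-like polarizable continuum model of acetonitrile at B3LYP-D3(BJ)/def2-SVP, in electronic energy, raises the barrier, counted from the reactant at its lowest located minimum, by 5.2 kcal/mol, and going from the gas phase to the SMD (solvation model based on density) continuum model of acetonitrile at B3LYP-D3(BJ)/def2-SVP, in electronic energy, raises the barrier, counted from the reactant at its lowest located minimum, by 4.2 kcal/mol. The other medium supplies a second pair: going from the gas phase to a conductor-like polarizable continuum model of toluene at B3LYP-D3(BJ)/def2-SVP, in electronic energy, raises the barrier, counted from the reactant at its lowest located minimum, by 2.8 kcal/mol, and going from the gas phase to the SMD (solvation model based on density) continuum model of toluene at B3LYP-D3(BJ)/def2-SVP, in electronic energy, raises the barrier, counted from the reactant at its lowest located minimum, by 1.9 kcal/mol.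

Where does the step lead? The path ends with a reaction energy that comes to -13.4 kcal/mol in electronic energy between the minima at the two ends of the path at ωB97M-V/def2-TZVP//B3LYP-D3(BJ)/def2-SVP in the gas phase. The step shows a reaction energy that comes to -16.2 kcal/mol in electronic energy between the minima at the two ends of the path at B3LYP-D3(BJ)/def2-SVP in the gas phase.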